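`Fc1cc(F)cc([C:3]#[N+:5][CH-:8]/[CH:2]=[CH:9]\[CH3:6])c1`

Begin with what stands on and beside the reacting atoms. C3 carries a phenyl ring with two fluorine atoms, both meta to the ring carbon that bears C3, and C3 is joined to N5 by a triple bond as drawn. N5 bears the formal positive charge. Its other neighbour is C8, which bears the formal negative charge and one hydrogen. C8 is joined to C2, C2 is joined by a double bond to C9, and C9 holds the methyl carbon C6. H6 is one of the three hydrogens on C6.

As drawn, the step is `Fc1cc(F)cc([C:3]#[N+:5][CH-:8]/[CH:2]=[CH:9]\[CH3:6])c1>>Fc1cc(F)cc(/[CH:3]=[N:5]/[CH:8]=[CH:2]\[CH:9]=[CH2:6])c1`.

As drawn, from left to right, this step is a [1,6] shift of hydrogen from a methyl group, cis to the dipole on the far carbon of the vinyl group, to the nitrile carbon of a C-vinyl nitrile ylide, giving a 2-azatriene.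

The drawing fixes what has to change. H6-C6 breaks and H6-C3 forms. Counted along the chain from C6, the atoms run C9, C2, C8, N5 and C3, and C3 is the sixth. C6-C9 rises to a double bond, C2-C8 rises to a double bond, and C9-C2 drops to a single bond. In the drawn product, C3 holds the ring, the former H6 and a double bond to N5. C6 has become a methylene end with two hydrogens. The formal charges on N5 and C8 are gone, and the fluorine atoms and the ring are drawn alike on both sides.

Now to the path. Unless the sentence names something else, read every energy as electronic energy at B3LYP-D3(BJ)/def2-SVP in the gas phase and every barrier as measured from the minimum at the reactant end of the path. By bond order is meant the Wiberg bond order in the IAO basis, by charge the IAO charge. The path has a single stage.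

The bonds to look at are H6-C3 and H6-C6. 6% of the way along the stretch of the path in which the bonds change, the electronic energy at B3LYP-D3(BJ)/def2-SVP in the gas phase lies 4.1 kcal/mol above the minimum at the reactant end of the path; H6-C3 measures 2.09 Å (bond order 0.05), H6-C6 measures 1.11 Å (0.90).

Where does the transition state lie? The transition state is reached at 61% of the stretch of the path in which the bonds change.

How high is the barrier? The calculation finds a barrier that comes to 10.2 kcal/mol in electronic energy above the minimum at the reactant end of the path at B3LYP-D3(BJ)/def2-SVP in the gas phase. Beside it stands a barrier that comes to 13.4 kcal/mol in electronic energy above the minimum at the reactant end of the path at ωB97M-V/def2-TZVP//B3LYP-D3(BJ)/def2-SVP in the gas phase.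

How far have the forming and breaking bonds changed at the transition state? At the transition state the two forming and breaking bonds stand, on average, at 41% of their change in bond order; under 40% counts as early and over 60% as late, so it is central; the per cent of the stretch measures something else, the place on the way.

On the far side of the transition state, the atoms to look at are again H6, C3 and C6. 74% of the way along the stretch of the path in which the bonds change, the electronic energy at B3LYP-D3(BJ)/def2-SVP in the gas phase lies 4.0 kcal/mol above the minimum at the reactant end of the path; H6-C3 measures 1.19 Å (bond order 0.70), H6-C6 measures 1.58 Å (0.22). The path goes on beyond the point at 74% of that stretch: the energy there is still 22.9 kcal/mol above the minimum at the product end of the path. The step as a whole comes out with a reaction energy that comes to -18.9 kcal/mol in electronic energy between the minima at the two ends of the path at B3LYP-D3(BJ)/def2-SVP in the gas phase.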